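Which groups sit on the reacting atoms of `C1COC([C@@H:8]([C:5]#[CH:2])[O:7][CH:1]=[CH2:6])O1>>C1COC([CH:8]=[C:5]=[CH:2][CH2:6][CH:1]=[O:7])O1`? C8 carries one hydrogen and three groups: the ethynyl group, whose inner carbon is C5 and whose terminal carbon C2 bears a hydrogen; the oxygen O7; and the acetal carbon of a five-membered dioxolane ring. O7 links C8 to a vinyl group, in which C1 bears one hydrogen and C6 is a methylene end. Both ring oxygens of the dioxolane stand on that acetal carbon, and none of the ring's bonds is among those that change.

The step drawn here, read from left to right, is a propargyl Claisen-type [3,3]-sigmatropic rearrangement to an allene.

Which atoms join, and which part? C6-C2 forms, a new carbon-carbon bond between the methylene end of the vinyl group and the terminal carbon of the ethynyl group. O7-C8 breaks, and this takes the oxygen off the carbon that carries the dioxolane ring. At the saddle point the reacting atoms form a ring of six atoms: C6, C1, O7, C8, C5 and C2.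

What becomes of the four bonds between these two? On the oxygen side, C1-O7 rises to a double bond and C6-C1 drops to a single bond. C1 is now an aldehyde carbon with O7 as its carbonyl oxygen and keeps its hydrogen, and C6 is a methylene group between C1 and C2. On the other side, C8-C5 rises to a double bond, and C5-C2, a triple bond in the reactant, is a double bond in the product. C8, C5 and C2 are the three carbons of the allene: C8 bears its hydrogen and the dioxolane ring, C2 its hydrogen and the methylene group C6.

Barriers from the reactant at its lowest located minimum, in electronic energy, in the gas phase, on geometries optimised at B3LYP-D3(BJ)/def2-SVP.

29.8 kcal/mol at M06-2X/def2-TZVP, 29.2 kcal/mol at ωB97M-V/def2-TZVP: this step's barrier moves by -0.6 kcal/mol between the two.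

For that change the class's median is -1.2 kcal/mol over 112 steps computed alike; eight of ten lie between -1.8 kcal/mol and -0.9 kcal/mol; this step lies over the upper end of that span.

What to allow for on a next step of this class computed alike: 0.6 kcal/mol around the barrier at M06-2X/def2-TZVP with the class's median added, as in eight of ten or more of these steps.

For this step too the sum came within the allowance: 28.6 kcal/mol, 0.6 kcal/mol from its barrier at ωB97M-V/def2-TZVP; that allowance is the span's longer side: a step can lie beyond the nearer end of the span and within the allowance; taken as it is, the barrier at M06-2X/def2-TZVP misses that at ωB97M-V/def2-TZVP by 0.6 kcal/mol; this step is itself among the 112 steps counted.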